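We begin at the reactant end of the path, where every bond stands as drawn on our board. The step in front of us is `NC(=O)[CH:8]=[CH2:10].O=[N+]([O-])c1cccc([C:2](=[O:5])[O:1][OH:6])c1>>NC(=O)[C@H:8]1[CH2:10][O:6]1.O=[N+]([O-])c1cccc([C:2]([OH:5])=[O:1])c1`. The step drawn here, read from left to right, is an epoxidation of an alkene by a peracid (the Prilezhaev reaction). The alkene partner is `[CH2:10]=[CH:8]C(N)=O`: C8 and C10 share the double bond, C8 also carries the amide carbonyl group, and C10 is a methylene end. The peracid partner is `[O:5]=[C:2]([O:1][OH:6])c1cccc([N+](=O)[O-])c1`: C2 hangs on a benzene ring with a nitro group, holds O5 as its carbonyl oxygen and is bonded to O1, and O1 is bonded to O6, which carries H6.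

Let us read the right side of the arrow against the left, atom by atom. O6 ends up bonded to both C10 and C8, so C10-O6 and C8-O6 form, and O6-O1 breaks. H6 leaves O6 and ends up on O5, so O6-H6 breaks and H6-O5 forms. That makes three bonds formed and two broken. In the drawing, C10-C8 drops to a single bond, C2-O5 drops to a single bond, and O1-C2 rises to a double bond. The epoxide `NC(=O)[C@H]1CO1` holds a three-membered ring, and `O=C(O)c1cccc([N+](=O)[O-])c1` is a carboxylic acid with the same nitro group on its ring.

Two conventions go on the board next. Unless something else is named, an energy here is an electronic energy at B3LYP-D3(BJ)/def2-SVP in the gas phase, and a barrier is counted from the complex of the two partners. The bond orders are of Wiberg's kind, in the IAO basis and the charges are IAO charges.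

Now we walk along the path, with our eyes on O6 and H6: at 25% of the stretch of the path in which the bonds change the electronic energy at B3LYP-D3(BJ)/def2-SVP in the gas phase is 17.7 kcal/mol above the complex of the two partners, with C10-O6 at 2.14 Å (bond order 0.19), C8-O6 at 2.34 Å (0.14), H6-O5 at 1.65 Å (0.13), O6-H6 at 1.00 Å (0.72), O6-O1 at 1.67 Å (0.72).

With O6 in view, where does the transition state lie? The transition state is reached at 41% of the stretch of the path in which the bonds change. How high does the energy stand with O6 at that point? The calculation finds a barrier above the complex of the two partners, in electronic energy at B3LYP-D3(BJ)/def2-SVP in the gas phase that comes to 20.2 kcal/mol. Beside it stands a barrier above the complex of the two partners, in electronic energy at ωB97M-V/def2-TZVP//B3LYP-D3(BJ)/def2-SVP in the gas phase that comes to 29.2 kcal/mol. How far have the bonds around O6 and H6 come at that point? The several forming and breaking bonds have made 28% of their change in bond order at the transition state, on average: by that measure (under 40% early, over 60% late) it is early; where it lies on the way, in per cent of the stretch, is another measure.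

Do C10-O6, C8-O6, H6-O5, O6-H6 and O6-O1 change together or one after the other? Along the path O6-O1 changes before O6-H6, and along the path C10-O6 changes before H6-O5. For the hydrogen H6, along the path H6-O5 and O6-H6 change together. The path runs in one stage.

Now we look at H6 and at O5, its new partner: at 98% of the stretch of the path in which the bonds change the electronic energy at B3LYP-D3(BJ)/def2-SVP in the gas phase is 23.3 kcal/mol below the complex of the two partners, with C10-O6 at 1.49 Å (bond order 0.91), C8-O6 at 1.75 Å (0.78), H6-O5 at 1.01 Å (0.68), O6-H6 at 1.57 Å (0.17), O6-O1 at 2.27 Å (0.03). The point at 98% of that stretch is not the path's end: its energy stands 34.5 kcal/mol above the minimum at the product end of the path. The step has a -57.8 kcal/mol reaction energy between the minima at the two ends of the path, in electronic energy at B3LYP-D3(BJ)/def2-SVP in the gas phase.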